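Change one group on an alkene and leave everything else alone: how high does the barrier go for each of five such alkenes, and which other quantity changes from member to member?

Let me put one member on the board: `C[C:9](C)=[N+:3]=[N-:6].C[C:4](C)=[CH:1]C1CC1>>C[C:9]1(C)[N:3]=[N:6][C@@H:1](C2CC2)[C:4]1(C)C`. You have two partners here. One of them, `C[C:9](C)=[N+:3]=[N-:6]`, is the same in all five members. Read it from the left: C9 carries two methyl groups and is doubly bonded to N3, N3 bears a positive formal charge, and N3 is doubly bonded to the terminal N6, which bears a negative one. The other partner, `C[C:4](C)=[CH:1]C1CC1`, is an alkene. C4 carries two methyl groups, and C1 carries one hydrogen and the group that varies.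

Which bonds change as drawn? Two bonds form, C9-C4 and N6-C1. C9-N3 drops to a single bond, and C4-C1 drops to a single bond. At the transition state the reacting atoms form a ring of five atoms, and that is common to all the members. Now look at the product, `C[C:9]1(C)[N:3]=[N:6][C@@H:1](C2CC2)[C:4]1(C)C`. Walk around its ring with your finger: C9 to N3, N3 to N6, N6 to C1, C1 to C4, and C4 back to C9. N3 and N6 are doubly bonded there, and C9 and C4 each still carry their two methyl groups.

What differs, then? The group on C1, and nothing else. That group sits directly on a reacting atom, the carbon that takes up the new bond to N6. Beside the alkene you have just seen, here are the other four: `CCC=C(C)C` for the ethyl member, `CC(C)=CCC#N` for the cyanomethyl member, `CCOC=C(C)C` for the ethoxy member and `COCC=C(C)C` for the methoxymethyl member.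

How do they sort as drawn? Look at the atom bonded to C1. In the ethoxy member that atom is an oxygen, and in the other four it is a carbon. Among those four, three have a methylene carbon on C1: in the ethyl member it bears a methyl group, in the cyanomethyl member a cyano group, and in the methoxymethyl member a methoxy group. The cyclopropyl member has a ring carbon on C1, part of a three-membered ring. Notice that two members contain an oxygen: in the ethoxy member it is bonded to C1, and in the methoxymethyl member a methylene carbon stands between the two.

Now, how high is the climb? Here is the convention for everything that comes: unless something else is named, barriers are counted from the separated molecules and given in electronic energy, in the gas phase, at ωB97M-V/def2-TZVP//B3LYP-D3(BJ)/def2-SVP. The lowest barriers in electronic energy above the separated molecules at ωB97M-V/def2-TZVP//B3LYP-D3(BJ)/def2-SVP in the gas phase in the series are about the same: 14.6 kcal/mol for the cyanomethyl member and 15.2 kcal/mol for the methoxymethyl member. Turn to the two alkenes with a plain carbon group on C1: the barrier in electronic energy above the separated molecules at ωB97M-V/def2-TZVP//B3LYP-D3(BJ)/def2-SVP in the gas phase for the cyclopropyl member, 17.9 kcal/mol, and that for the ethyl member, 17.5 kcal/mol, are about the same. That leaves a barrier of 18.6 kcal/mol in electronic energy above the separated molecules at ωB97M-V/def2-TZVP//B3LYP-D3(BJ)/def2-SVP in the gas phase for the ethoxy member. Over all five, you are looking at a range of 4.0 kcal/mol between the lowest and the highest value of the barrier in electronic energy above the separated molecules at ωB97M-V/def2-TZVP//B3LYP-D3(BJ)/def2-SVP in the gas phase in the series.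

What else changes from member to member? Take the reaction energy, one alkene at a time. The cyclopropyl alkene comes out with a reaction energy for the cyclopropyl member of -40.3 kcal/mol in electronic energy between the separate, relaxed molecules of the two sides at ωB97M-V/def2-TZVP//B3LYP-D3(BJ)/def2-SVP in the gas phase. Next to it stands a reaction energy for the ethyl member of -41.3 kcal/mol in electronic energy between the separate, relaxed molecules of the two sides at ωB97M-V/def2-TZVP//B3LYP-D3(BJ)/def2-SVP in the gas phase. With the cyano group in place, the calculation has a reaction energy for the cyanomethyl member of -41.6 kcal/mol in electronic energy between the separate, relaxed molecules of the two sides at ωB97M-V/def2-TZVP//B3LYP-D3(BJ)/def2-SVP in the gas phase. Oxygen directly on C1 gives a reaction energy for the ethoxy member of -41.4 kcal/mol in electronic energy between the separate, relaxed molecules of the two sides at ωB97M-V/def2-TZVP//B3LYP-D3(BJ)/def2-SVP in the gas phase. The methoxymethyl alkene shows a reaction energy for the methoxymethyl member of -41.9 kcal/mol in electronic energy between the separate, relaxed molecules of the two sides at ωB97M-V/def2-TZVP//B3LYP-D3(BJ)/def2-SVP in the gas phase.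

Next, go to the transition state itself. A word on terms: by bond order is meant the Wiberg bond order in the IAO basis, by charge the IAO charge, at B3LYP-D3(BJ)/def2-SVP. Where on the path does it stand? The transition state is early in all five members. Take a length, the distance between the two carbons that will be bonded. The calculation places C9-C4 at 2.34 Å at the transition state of the cyclopropyl member, C9-C4 at 2.35 Å at the transition state of the ethyl member and C9-C4 at 2.33 Å at the transition state of the cyanomethyl member. The remaining two alkenes have C9-C4 at 2.30 Å at the transition state of the ethoxy member and C9-C4 at 2.33 Å at the transition state of the methoxymethyl member.

How far have the new bonds come? Compare two members with different atoms on C1. For the carbon case, the two forming bonds have made 35% of their change in bond order on average at the transition state of the cyanomethyl member. For the oxygen case, the two forming bonds have made 32% of their change in bond order on average at the transition state of the ethoxy member. Do the two new bonds keep pace in that oxygen member? At the transition state of the ethoxy member, C9-C4 and N6-C1 are about equally far along.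

How evenly do the bonds change across the five? The optimised structures carry a synchronicity of 0.98 at the transition state of the cyclopropyl member, a synchronicity of 0.99 at the transition state of the ethyl member and a synchronicity of 0.96 at the transition state of the cyanomethyl member. For the other two you find a synchronicity of 0.94 at the transition state of the ethoxy member and a synchronicity of 0.96 at the transition state of the methoxymethyl member.

Now the charges, on the pair of atoms that the new nitrogen-carbon bond joins. Start at the terminal nitrogen of the diazo partner. In rising order of the charge on N6 at the transition state: the ethoxy member, -0.17 e; the ethyl member, -0.12 e, and the cyanomethyl member, -0.11 e, and the cyclopropyl member, -0.11 e, and the methoxymethyl member, -0.10 e, about the same. And on the carbon that bears the varied group? In rising order of the charge on C1 at the transition state: the methoxymethyl member, -0.17 e, and the cyanomethyl member, -0.16 e, and the cyclopropyl member, -0.15 e, and the ethyl member, -0.15 e, about the same; the ethoxy member, 0.03 e.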